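How high is the barrier of the step `CC(=O)N(C)[C:5]1=[CH:9][CH:10]=[C:7](C)[CH2:2][S:6](=O)(=O)[CH2:4]1>>CC(=O)N(C)[C:5](/[CH:9]=[CH:10]\[C:7](C)=[CH2:2])=[CH2:4].O=[S:6]=O`, and how far does that number differ from one level of theory to another?

The bonds C2-S6 and C4-S6 have to break, and the drawing has none that forms. S6 leaves with its two oxygens as `O=[S:6]=O`. That opens the seven-membered ring of `CC(=O)N(C)[C:5]1=[CH:9][CH:10]=[C:7](C)[CH2:2][S:6](=O)(=O)[CH2:4]1`, in which S6 is linked to the two methylene carbons C2 and C4, C5 carries the nitrogen with its methyl and acetyl groups, and C7 carries a methyl group. In the open chain `[CH2:2]=[C:7](C)/[CH:10]=[CH:9]\[C:5](=[CH2:4])N(C)C(C)=O`, C2 and C4 are the methylene ends. As drawn, C2-C7 rises to a double bond, C5-C4 rises to a double bond and C10-C9 rises to a double bond, while C7-C10 drops to a single bond and C9-C5 drops to a single bond.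

As drawn, from left to right, this step is a cheletropic loss of sulfur dioxide from a 2,7-dihydrothiepine 1,1-dioxide to a hexa-1,3,5-triene whose middle double bond is cis along the chain.

The saddle point and the minima on both sides were optimised at one level, B3LYP-D3(BJ)/def2-SVP, and every other level here is a single point on those geometries. What does each of these levels do to the barrier, and what is the barrier at each?

The level is B3LYP-D3(BJ)/def2-SVP in the gas phase and the energies are given in electronic energy, unless something else is named; a barrier is counted from the reactant at its lowest located minimum. Three of the other levels share one functional and differ in basis set, so these come first. For the first basis set in that line, in electronic energy in the gas phase, the change from B3LYP-D3(BJ)/def2-SVP to M06-2X/6-31G(d)//B3LYP-D3(BJ)/def2-SVP raises the barrier, counted from the reactant at its lowest located minimum, by 9.7 kcal/mol. For the second, in electronic energy in the gas phase, the change from B3LYP-D3(BJ)/def2-SVP to M06-2X/6-311+G(d,p)//B3LYP-D3(BJ)/def2-SVP raises the barrier, counted from the reactant at its lowest located minimum, by 8.3 kcal/mol. For the third, in electronic energy in the gas phase, the change from B3LYP-D3(BJ)/def2-SVP to M06-2X/def2-TZVP//B3LYP-D3(BJ)/def2-SVP raises the barrier, counted from the reactant at its lowest located minimum, by 12.3 kcal/mol. Two further functionals remain, each with a basis set of its own. With the first of these, in electronic energy in the gas phase, the change from B3LYP-D3(BJ)/def2-SVP to ωB97X-D/6-311+G(d,p)//B3LYP-D3(BJ)/def2-SVP raises the barrier, counted from the reactant at its lowest located minimum, by 10.1 kcal/mol. With the second, in electronic energy in the gas phase, the change from B3LYP-D3(BJ)/def2-SVP to PBE0-D3(BJ)/def2-TZVP//B3LYP-D3(BJ)/def2-SVP raises the barrier, counted from the reactant at its lowest located minimum, by 11.9 kcal/mol.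

Now the barriers themselves, in the same order. The geometry's own level gives a barrier of 19.9 kcal/mol in electronic energy above the reactant at its lowest located minimum at B3LYP-D3(BJ)/def2-SVP in the gas phase. Next comes a barrier of 29.6 kcal/mol in electronic energy above the reactant at its lowest located minimum at M06-2X/6-31G(d)//B3LYP-D3(BJ)/def2-SVP in the gas phase. The line of basis sets goes on with a barrier of 28.2 kcal/mol in electronic energy above the reactant at its lowest located minimum at M06-2X/6-311+G(d,p)//B3LYP-D3(BJ)/def2-SVP in the gas phase. It closes with a barrier of 32.2 kcal/mol in electronic energy above the reactant at its lowest located minimum at M06-2X/def2-TZVP//B3LYP-D3(BJ)/def2-SVP in the gas phase. The next functional gives a barrier of 30.0 kcal/mol in electronic energy above the reactant at its lowest located minimum at ωB97X-D/6-311+G(d,p)//B3LYP-D3(BJ)/def2-SVP in the gas phase. The remaining one gives a barrier of 31.8 kcal/mol in electronic energy above the reactant at its lowest located minimum at PBE0-D3(BJ)/def2-TZVP//B3LYP-D3(BJ)/def2-SVP in the gas phase.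

What separates the ring from the open chain and sulfur dioxide once both sides have relaxed? The geometry's own level has a reaction energy of 21.1 kcal/mol in electronic energy between the separate, relaxed molecules of the two sides at B3LYP-D3(BJ)/def2-SVP in the gas phase. The three basis sets of the shared functional give, in turn, a reaction energy of 25.8 kcal/mol in electronic energy between the separate, relaxed molecules of the two sides at M06-2X/6-31G(d)//B3LYP-D3(BJ)/def2-SVP in the gas phase and a reaction energy of 23.6 kcal/mol in electronic energy between the separate, relaxed molecules of the two sides at M06-2X/6-311+G(d,p)//B3LYP-D3(BJ)/def2-SVP in the gas phase. The third of them has a reaction energy of 26.1 kcal/mol in electronic energy between the separate, relaxed molecules of the two sides at M06-2X/def2-TZVP//B3LYP-D3(BJ)/def2-SVP in the gas phase. The next functional brings a reaction energy of 22.6 kcal/mol in electronic energy between the separate, relaxed molecules of the two sides at ωB97X-D/6-311+G(d,p)//B3LYP-D3(BJ)/def2-SVP in the gas phase. The remaining one brings a reaction energy of 35.0 kcal/mol in electronic energy between the separate, relaxed molecules of the two sides at PBE0-D3(BJ)/def2-TZVP//B3LYP-D3(BJ)/def2-SVP in the gas phase.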